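How high is the barrier for this turn? Start with the drawing: `C(#N)c1c(NCCOC)cc(nc1)NC(=O)N1CCCc2c1n[c:1]([c:2](-[c:7]1[n:10](nc[cH:6]1)[CH3:5])[cH:9]2)C=[O:4]`. The moving part is C7-C2, the bond that joins a pyrazole ring to a pyridine ring. The motion is a rotation about the bond between two aromatic rings, by way of the flat form. The rest of the drawing, with its fused saturated ring, its urea link and the cyanopyridine carrying a methoxyethyl chain, just comes along for the ride. The origin of the energies and structures is the neural network potential OrbMol v2. For the atoms around the bond, the labels tell the story. Next to the axis, C6 bears a hydrogen, N10 bears a methyl group, C9 bears a hydrogen and C1 bears an acyl carbon. In the flat form N10 lines up with C9, and C6 with C1. A second flat form, N10 beside C1, was left out.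

The forecaster saw two separate contacts in the passage: the methyl group against H9, and H6 against the formyl group. The pyrazole ring was taken to splay its substituents outward, which softened both contacts, though the methyl group against H9 still counted as a real clash. The formyl oxygen was pictured pointing towards C2, away from the ring nitrogen's lone pair, which allowed a weak attraction to H6 at moderate twist but put the oxygen too near H6 in the flat form. The forecaster then let the formyl group turn out of the pyridine plane and the ring angles open, which relieved part of the strain. Conjugation between the electron-rich pyrazole and the electron-poor pyridine was counted as a small offset to the barrier. The start was imagined as strongly twisted but short of perpendicular, with some conjugation surviving, and the balance of all this pointed to a moderate barrier.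

Now for what the calculation found. The potential was trained to match ωB97M-V/def2-TZVPD. The twist of one ring against the other is about 60° before the turn, 3° at the saddle point and about 65° after the turn. The forecast of 55° for the twist at the start was about 5° too narrow. The torsion N10-C7-C2-C1 is 174° at the transition state. Where N10 passes C9, H5···H9 closes to 2.02 Å at the transition state. At the transition state, where C6 meets C1, H6···O4 is down to 2.14 Å. Before the turn C7-C2 is 1.47 Å, at the transition state 1.48 Å, after the turn 1.48 Å. The angle C7-C2-C9 passes from 119° before the turn to 122° at the saddle and to 119° after the turn. The scale is gas-phase electronic energy, from the first minimum, save where noted. The calculation yields a climb of 10.5 kcal/mol in electronic energy to the saddle point. The barrier rests on a single initial conformer. The guess for the barrier in electronic energy, 6.5 kcal/mol, proved 4.0 kcal/mol too low. Adding thermal terms gives 12.2 kcal/mol as the free energy of activation at 298 K (Grimme's treatment of low modes). End minus start comes to 0.1 kcal/mol in electronic energy, and the two count as level. The free energy of the step at 298 K comes to 0.3 kcal/mol.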